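Let us start with what stands on the board: `CC(C)(C)O[C@H:3]1[CH:4]=[CH:7][CH2:6]1` and `CN(C)c1ccc([C@@H:3]2[CH:4]=[CH:7][CH2:6]2)cc1`. Both molecules are four-membered rings with one double bond. The ring carbon C3 carries the group we vary, C4 and C7 are the two alkene carbons, and C6 is a plain methylene. In the tert-butoxy member an oxygen is bonded straight to C3. In the 4-(dimethylamino)phenyl member a carbon of the phenyl ring is bonded there, and the dimethylamino group stands further off, at the para position of that ring. Now the bonds. C3-C6 breaks and the ring opens to a diene. C3-C4 rises to a double bond, C7-C6 rises to a double bond, and C4-C7 drops to a single bond. So the group we vary sits on an atom that loses a bond.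

What would the structures lead us to expect? The forecaster reasoned that a group on C3 could donate electrons into the breaking bond and lower the barrier. It expected the oxygen lone pair on the reacting carbon to be the stronger donor. The forecaster thought the aryl ring a weaker donor that must reach a suitable twist to overlap. It expected the tert-butoxy member to have the lower barrier, with the electron-rich aryl group narrowing the gap without closing it. It also guessed how wide that gap would be.

Barriers are counted from the reactant at its lowest located minimum; unless something else is named they are given in electronic energy, in the gas phase, at ωB97M-V/def2-TZVP//B3LYP-D3(BJ)/def2-SVP. The blind forecast that the tert-butoxy member would have the lower barrier holds: the barrier in electronic energy above the reactant at its lowest located minimum at ωB97M-V/def2-TZVP//B3LYP-D3(BJ)/def2-SVP in the gas phase for the tert-butoxy member, 26.5 kcal/mol, is lower than that for the 4-(dimethylamino)phenyl member, 29.8 kcal/mol. On the width of the gap, the blind forecast of 3.0 kcal/mol for the gap by which the tert-butoxy member would lie below the other, both barriers taken in electronic energy above the reactant at its lowest located minimum at ωB97M-V/def2-TZVP//B3LYP-D3(BJ)/def2-SVP in the gas phase, came out 0.3 kcal/mol too small, which counts as a hit. Read from one member to the other, the barrier in electronic energy above the reactant at its lowest located minimum at ωB97M-V/def2-TZVP//B3LYP-D3(BJ)/def2-SVP in the gas phase of the 4-(dimethylamino)phenyl member lies 3.3 kcal/mol above that of the tert-butoxy member.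

Now we look at the two transition states. The bond orders are of Wiberg's kind, in the IAO basis, at B3LYP-D3(BJ)/def2-SVP. We ask about C3-C6, the bond on the atom that carries the group. C3-C6 at the transition state of the tert-butoxy member, 2.13 Å, and that bond at the transition state of the 4-(dimethylamino)phenyl member, 2.14 Å, are about the same. How far along the path do the two saddle points stand? The transition state is central in both members. Where does each step end? The reaction energy in electronic energy between the separate, relaxed molecules of the two sides at ωB97M-V/def2-TZVP//B3LYP-D3(BJ)/def2-SVP in the gas phase for the tert-butoxy member, -12.4 kcal/mol, and that for the 4-(dimethylamino)phenyl member, -12.8 kcal/mol, are about the same. We can also read the two barriers a second way. The barrier in electronic energy above the reactant at its lowest located minimum at B3LYP-D3(BJ)/def2-SVP in the gas phase for the 4-(dimethylamino)phenyl member, 25.7 kcal/mol, is higher than that for the tert-butoxy member, 23.4 kcal/mol.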